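`CC(C)/[CH:5]=[S+:1]/[O-:9].C/[CH:7]=[CH:4]\c1ccco1>>CC(C)[C@H:5]1[S:1][O:9][C@H:4](c2ccco2)[C@@H:7]1C`

`CC(C)/[CH:5]=[S+:1]/[O-:9].C/[CH:7]=[CH:4]\C(F)(F)F>>CC(C)[C@H:5]1[S:1][O:9][C@H:4](C(F)(F)F)[C@@H:7]1C`

As drawn, from left to right, either reaction is a 1,3-dipolar cycloaddition of a sulfine (a thiocarbonyl oxide) to an alkene.

Same in both: the sulfine, with C5 carrying an isopropyl group and one hydrogen and double-bonded to S1. S1 carries a formal positive charge, and O9, singly bonded to S1, a formal negative charge. The alkene's methyl end is also shared: C7 carries the methyl group and one hydrogen and is double-bonded to C4. Two bonds form in each reaction, C5-C7 and O9-C4, and no bond breaks as drawn. C5-S1 drops to a single bond, and so does C7-C4.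

The one change sits on C4: the 2-furyl member has a 2-furyl group there, and the trifluoromethyl member has a trifluoromethyl group. So the changed group stands directly on an atom that takes on a new bond, the one to O9, and C7 is its neighbour across the alkene.

Each product is a neutral, saturated five-membered ring running S1, O9, C4, C7, C5 and back to S1. It keeps the isopropyl group on C5, the methyl group on C7 and the member's own group on C4. C4, C5 and C7 are drawn as defined stereocentres.

A barrier means, for both members, the height above the separated molecules; both levels use one set of geometries, optimised at B3LYP-D3(BJ)/def2-SVP; two barriers that lie 1.0 kcal/mol or less apart count as too close to call; electronic energy and the gas phase apply to every barrier here.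

At M06-2X/def2-TZVP the barrier is 20.4 kcal/mol for the 2-furyl member and 21.5 kcal/mol for the trifluoromethyl member; between the two lies a gap of 1.1 kcal/mol, the 2-furyl member being the lower.

The 2-furyl member's barrier stands at 20.9 kcal/mol and the trifluoromethyl member's at 21.8 kcal/mol at ωB97M-V/def2-TZVP, a gap of 0.9 kcal/mol: too close to call.

Set against M06-2X/def2-TZVP, ωB97M-V/def2-TZVP moves the 2-furyl member's barrier by +0.5 kcal/mol and the trifluoromethyl member's by +0.3 kcal/mol; the trifluoromethyl member's barrier less the 2-furyl member's makes a gap of +1.1 kcal/mol before the change and of +0.9 kcal/mol after, a move of 0.2 kcal/mol.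

Over 495 counted pairs, made of 378 reactions of this class, the same change of level moves a barrier by 0.3 kcal/mol in the median and a pair's gap by 0.2 kcal/mol, sizes without sign; eight of ten gaps move by 0.4 kcal/mol or less; taken over the 351 pairs whose gap is called at M06-2X/def2-TZVP: the same order at ωB97M-V/def2-TZVP in 333, the other order in none, too close to call in 18; this pair is one of those counted.

If a further pair of this class is in question, the gap at ωB97M-V/def2-TZVP is usually found within 0.4 kcal/mol of the gap at M06-2X/def2-TZVP; against a gap's 0.2 kcal/mol, a barrier's own median move is 0.3 kcal/mol: more, but not twice as much; the 0.4 kcal/mol comes from the spread of the gaps' moves and says nothing of the error of either level.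

Here the gap moves by 0.2 kcal/mol, which is within the allowance of 0.4 kcal/mol; the 2-furyl member has the lower barrier at M06-2X/def2-TZVP; at ωB97M-V/def2-TZVP the two are too close to call.

How often such an estimate holds was counted on some computed cases of the class; for further cases it may hold less often.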